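Notes to self on the diazo pair. Same in both reactions: the diazo ketone `CC(=O)C=[N+]=[N-]`, a terminal alkyne as the other molecule, and the bonds that have to form. Drawn out for the dimethoxymethyl member: `CC(=O)[CH:1]=[N+:5]=[N-:3].COC(OC)[C:2]#[CH:7]>>COC(OC)[C:2]1=[CH:7][N:3]=[N:5][C@@H:1]1C(C)=O`. C1 is the diazo carbon carrying the acetyl group, N5 the central nitrogen, N3 the terminal one. C2 is the internal alkyne carbon and C7 the terminal carbon with its hydrogen. Two bonds form, C1-C2 and N3-C7, and a ring of five atoms closes through C1, C2, C7, N3 and N5. C1-N5 drops to a single bond. C2-C7 is drawn triple in the alkyne and double in the ring.

What changes is the group on C2: dimethoxymethyl in `[CH:7]#[C:2]C(OC)OC`, oxazol-2-yl in `[CH:7]#[C:2]c1ncco1`. The varied group stands directly on an atom that gains a bond. Open questions: what does the swap do to the barrier? Does it show at C1-C2, the new bond on the substituted carbon? Does it reach N3-C7, at the other end of the alkyne? Where does each reaction end up?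

Convention for all the energies here: the level is ωB97M-V/def2-TZVP//B3LYP-D3(BJ)/def2-SVP in the gas phase, the energies are given in electronic energy and a barrier is counted from the separated molecules, unless something else is named. On the barrier, going from the oxazol-2-yl member to the dimethoxymethyl member lowers the barrier in electronic energy above the separated molecules at ωB97M-V/def2-TZVP//B3LYP-D3(BJ)/def2-SVP in the gas phase by 1.2 kcal/mol, from 16.6 kcal/mol to 15.4 kcal/mol.

Now the two transition states. For the bonding terms, bond orders are Wiberg bond orders in the IAO basis and charges are IAO charges, at B3LYP-D3(BJ)/def2-SVP. Start at C1-C2: how much of its change has it made in each member, and what charge sits on C1 and on C2? Then N3-C7: the same question, with the charges on N3 and C7. And how evenly do the two new bonds change? Across all of that, the two members are about the same in the mean share of their change in bond order that the two forming bonds have made, the charge on C1, the charge on N3, the charge on C2, the charge on C7 and the synchronicity, all at the transition state. As for the place of the saddle point on the path, the transition state is early in both members.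

Each step ends at the ring drawn above, with its group still on C2. For that end point, the reaction energy in electronic energy between the separate, relaxed molecules of the two sides at ωB97M-V/def2-TZVP//B3LYP-D3(BJ)/def2-SVP in the gas phase for the dimethoxymethyl member, -51.8 kcal/mol, is higher than that for the oxazol-2-yl member, -53.2 kcal/mol.

One more look at the two barriers: the barrier in electronic energy above the separated molecules at B3LYP-D3(BJ)/def2-SVP in the gas phase for the oxazol-2-yl member, 12.8 kcal/mol, is higher than that for the dimethoxymethyl member, 10.3 kcal/mol.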